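Which bonds have to be made and broken on the way across `COB(OC)[C:7]1=[CH:3][C@H:2]2[O:9][C:4](=O)[C@:5]1(Cl)[CH:8]=[CH:11]2>>O=[C:4]=[O:9].COB(OC)[c:7]1[c:5](Cl)[cH:8][cH:11][cH:2][cH:3]1`? The step drawn here, read from left to right, is a retro-Diels-Alder loss of carbon dioxide from the bicyclic adduct of a 2-pyrone and an alkyne. Two bonds break, C5-C4 and C2-O9, and none forms. What does the reactant look like? It is a bicycle with C2 and C5 as its bridgeheads, and three bridges of two atoms each run between them: C3 and C7, joined by a double bond; C11 and C8, joined by a double bond; and O9 and C4, the bridge of a cyclic ester, where C4 carries the carbonyl oxygen. Any two of these bridges close a six-membered ring with the bridgeheads. What sits at the reacting atoms? C5 carries chlorine and is bonded to C4, C7 and C8, and it has no hydrogen. C2 carries one hydrogen and is bonded to O9, C3 and C11. C7, the neighbour of C5, carries the dimethoxyboryl group. What leaves? The ester bridge departs as carbon dioxide, made up of C4, O9 and the carbonyl oxygen, and O9-C4 rises to a double bond. And what remains? The six carbons C2, C3, C7, C5, C8 and C11 make up a benzene ring with hydrogens on C2, C3, C8 and C11. In that ring C5-C8, C5-C7, C11-C2 and C2-C3 gain double-bond character, and C8-C11 and C7-C3, the two double bonds of the reactant, become ring bonds of the benzene. The structures are the gas-phase ones throughout, and a solvent model is laid on them in single-point calculations; barriers are told in electronic energy, at B3LYP-D3(BJ)/def2-SVP; barriers are heights above the reactant at its lowest located minimum. From the gas phase to a conductor-like polarizable continuum model of acetonitrile this step's barrier goes from 15.5 kcal/mol to 14.1 kcal/mol, a shift of -1.4 kcal/mol with the change of medium. Across the 367 steps counted in this class, this change of medium moves the barrier by -1.0 kcal/mol in the median; -1.8 kcal/mol to -0.2 kcal/mol covers eight of ten steps; this step is one of the counted; it lies within that span. Should a further step of the class come up, the barrier in the gas phase less 1.0 kcal/mol serves as the estimate of the one in the conductor-like model of acetonitrile; the margin that goes with the estimate is 0.8 kcal/mol, the farthest that the span runs from its median; the margin is on the shift alone, not on how true the continuum model is; the margin of this class is larger than half of its median shift (0.8 kcal/mol against 1.0 kcal/mol): in eight of ten counted steps the barrier shifts the same way, by -1.8 kcal/mol at one end and -0.2 kcal/mol at the other. With this step's own numbers the rule reads 15.5 kcal/mol less 1.0 kcal/mol, or 14.5 kcal/mol, while the conductor-like model of acetonitrile gives 14.1 kcal/mol, a distance of 0.4 kcal/mol, inside the margin; had nothing been taken off, 1.4 kcal/mol would lie between the two.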